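The groups at the reacting atoms can be read off the drawn reaction, `N#CC[C:4](=[O:10])[CH:2]=[C:7]=[O:1].FC(F)(F)/[N:9]=[CH:5]/c1ccccc1>>N#CC[C:4]1=[CH:2][C:7](=[O:1])[N:9](C(F)(F)F)[C@@H:5](c2ccccc2)[O:10]1`. As drawn, from left to right, this step is a [4+2] cycloaddition of an alpha-oxoketene with an imine to a 2,3-dihydro-1,3-oxazin-4-one. The alpha-oxoketene, `N#CC[C:4](=[O:10])[CH:2]=[C:7]=[O:1]`, has a ketone carbon C4 that is doubly bonded to O10 and bears a cyanomethyl group, with the cyano group one methylene away from C4. C4 is singly bonded to C2, the hydrogen-bearing carbon of the ketene unit, in which C2 is doubly bonded to C7 and C7 to O1. O10 and C7 are the two ends of the four-atom chain O10, C4, C2, C7. The imine, `FC(F)(F)/[N:9]=[CH:5]/c1ccccc1`, supplies the two-atom unit C5, N9, joined by a double bond; C5 carries a phenyl group and a hydrogen, and N9 carries a trifluoromethyl group. The product, `N#CC[C:4]1=[CH:2][C:7](=[O:1])[N:9](C(F)(F)F)[C@@H:5](c2ccccc2)[O:10]1`, is one molecule with a six-membered ring. Two bonds are new on the product side: O10-C5 forms between the ketone oxygen and the imine carbon, and C7-N9 forms between the ketene carbon and the imine nitrogen. No bond breaks outright in the drawing. O10-C4 drops to a single bond, as do C2-C7 and C5-N9. C4-C2 rises to a double bond. C5 is a stereocentre in the product, drawn with a single configuration. N9 is an amide nitrogen through its new bond to the carbonyl carbon C7. The class is one in which two molecules become one; a single level serves throughout, B3LYP-D3(BJ)/def2-SVP in the gas phase, for geometries and harmonic frequencies too; a reaction energy here is the product side's energy less the reactant side's, taken between the separate, relaxed molecules of the two sides; 298.15 K, every species an ideal gas at 1 atm. For this step the calculation gives a reaction energy of -30.4 kcal/mol in electronic energy and of -10.6 kcal/mol in free energy: its correction is +19.8 kcal/mol. Two molecules end as one, so free motion has turned into vibration: the entropy term alone comes to +16.3 kcal/mol; the rest of the correction, +3.5 kcal/mol, is zero-point energy and thermal enthalpy. Over 22,021 computed steps of every class in which two molecules become one (up to 28 non-hydrogen atoms), around a median of +18.1 kcal/mol, four in five of the corrections lie from +16.1 kcal/mol to +19.7 kcal/mol; a step of an unknown class can go by this: add 18.1 kcal/mol to its electronic reaction energy, give or take 2.0 kcal/mol. That margin comes from the classes counted, most of them cycloadditions, and does not hold for every class: many steps that join two molecules add only about 15 kcal/mol. Counting this class alone, 40 steps give a median correction of +20.2 kcal/mol, four in five between +19.5 kcal/mol and +21.1 kcal/mol; the step told here stands inside that range. The reaction energy in free energy of a further step of this class is estimated by its electronic reaction energy plus 20.2 kcal/mol, the margin being 0.9 kcal/mol (how far that range reaches from its median); a margin here is on the correction alone, not on the reaction energy's own accuracy. This step by the coarser rule: -12.3 kcal/mol, against -10.6 kcal/mol from the calculation, a gap of 1.7 kcal/mol, inside that rule's margin of 2.0 kcal/mol. With the class's median instead, -30.4 kcal/mol plus 20.2 kcal/mol makes -10.2 kcal/mol, 0.4 kcal/mol away from the computed -10.6 kcal/mol, inside the class's margin of 0.9 kcal/mol; of the two the class's rule lands nearer.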